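`CC[C:4](=[O:6])/[C:9](c1cccnc1)=[C:8](/C)[O:3][SiH3:7]>>CC/[C:4]([O:6][SiH3:7])=[C:9](\c1cccnc1)[C:8](C)=[O:3]`

`CC[C:4](=[O:6])/[C:9](C(=O)C(F)(F)F)=[C:8](/C)[O:3][SiH3:7]>>CC/[C:4]([O:6][SiH3:7])=[C:9](\C(=O)C(F)(F)F)[C:8](C)=[O:3]`

Each of the two reactions drawn here, read from left to right, is a 1,5-shift of a silyl group between the two oxygens of a silyl enol ether of a 1,3-dicarbonyl compound.

What stays the same in both reactions is the chain of five atoms O3, C8, C9, C4 and O6, with the silyl group on O3 through its silicon atom Si7. In the 3-pyridyl member and the trifluoroacetyl member alike, O3 is the enol oxygen, bonded to Si7 and to C8, and C8 carries a methyl group and is double-bonded to C9. C4 is a ketone carbon that carries an ethyl group, with O6 as its carbonyl oxygen. In both members the O6-Si7 bond forms and the O3-Si7 bond breaks. In the same step C4-C9 rises to a double bond, C8-O3 rises to a double bond, O6-C4 drops to a single bond and C9-C8 drops to a single bond. The one group that is changed stands on C9, the middle atom of the chain. C9 gains no new partner and loses none, and its bonds to C4 and C8 are those that change between single and double. The 3-pyridyl member has a pyridine ring on C9, joined through a carbon separated from the ring nitrogen by one other carbon. The trifluoroacetyl member has a carbonyl carbon on C9 that bears a trifluoromethyl group. Each product is a silyl enol ether with Si7 on O6: C4 carries the ethyl group, and C8, with O3 and its methyl group, forms an acetyl group on C9.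

Two barriers that lie 1.0 kcal/mol or less apart count as too close to call; the barriers are told in electronic energy, in the gas phase; either member's barrier starts from the reactant at its lowest located minimum; each structure is the one optimised at B3LYP-D3(BJ)/def2-SVP, whatever the level of its energy. For the 3-pyridyl member the barrier at M06-2X/def2-TZVP is 5.5 kcal/mol, for the trifluoroacetyl member it is 3.8 kcal/mol: the trifluoroacetyl member has the lower one, by 1.7 kcal/mol. At ωB97M-V/def2-TZVP the calculation gives 4.9 kcal/mol for the 3-pyridyl member and 3.5 kcal/mol for the trifluoroacetyl member: the trifluoroacetyl member has the lower one, by 1.4 kcal/mol. The change from M06-2X/def2-TZVP to ωB97M-V/def2-TZVP moves the 3-pyridyl member's barrier by -0.6 kcal/mol and the trifluoroacetyl member's by -0.3 kcal/mol; the gap between the two, counted as the trifluoroacetyl member's barrier less the 3-pyridyl member's, changes from -1.7 kcal/mol to -1.4 kcal/mol, by 0.3 kcal/mol. Across 42 counted pairs of 51 reactions in this class, the sizes of the moves have these medians: 1.4 kcal/mol for a barrier, 0.2 kcal/mol for a gap; for eight of ten gaps the move is 0.5 kcal/mol or less; 22 of the pairs have a gap that is called at M06-2X/def2-TZVP: at ωB97M-V/def2-TZVP the order is kept in 16 of these, turned round in none and too close to call in 6; this pair is one of those counted. If a further pair of this class is in question, take the gap at M06-2X/def2-TZVP as the estimate of the gap at ωB97M-V/def2-TZVP, usually to within 0.5 kcal/mol; the barriers themselves move at least twice as far: 1.4 kcal/mol in the median against 0.2 kcal/mol; the 0.5 kcal/mol comes from the spread of the gaps' moves and holds nothing of the error of either level. The gap of this pair moves by 0.3 kcal/mol, which lies within the 0.5 kcal/mol of eight in ten; the trifluoroacetyl member has the lower barrier at M06-2X/def2-TZVP and at ωB97M-V/def2-TZVP alike: the order holds.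

How often such an estimate holds was counted on some computed cases of the class; for further cases it may hold less often.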